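Question: for the rearrangement `C[CH:3]([C:1](N)=O)/[C:8](O)=[N:7]\N>>C/[CH:3]=[C:8](/O)[N:7](N)[C:1](N)=O`, which bonds change, how does the saddle point look, and how high is the barrier?

The answer begins with the drawn structures. In the reactant `C[CH:3]([C:1](N)=O)/[C:8](O)=[N:7]\N`, C3 is a saturated carbon that bears a methyl group, one hydrogen, the carbonyl carbon C1 and the carbon C8. C1 belongs to a primary amide: it carries a doubly bonded oxygen and an amino group. C8 carries a hydroxyl group and is doubly bonded to N7, and N7 bears an amino group. In the product `C/[CH:3]=[C:8](/O)[N:7](N)[C:1](N)=O`, C1 with its oxygen and its amino group stands on N7. Two bonds are redrawn outright: N7-C1 forms and C1-C3 breaks. Beside them, C8-C3 rises to a double bond and N7-C8 drops to a single bond. The reacting atoms C1, C3, C8 and N7 form a ring of four atoms at the saddle point.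

What would one expect from the structures alone? The forecaster pictured the lone pair on N7 attacking C1, and it reasoned that the electrons of the breaking bond would flow toward C8 to build the new double bond. The forecaster thought that the four-membered ring would be costly and that the amino group on C1 would make this carbon a sluggish partner for N7. It reasoned that the hydroxyl and amino groups should help. The forecaster argued that C1-C3 should be considerably stretched, since the emerging enol could take up the departing electron pair easily. It expected N7-C1 to be still long, because the amide carbon should resist pyramidalisation. The breaking bond was therefore expected to be the further advanced of the two in bond order.

Now the saddle point itself. The calculation gives 2.16 Å for N7-C1 and 2.27 Å for C1-C3 at the transition state. On the forming bond: the forecast of 1.88 Å for N7-C1 came out 0.28 Å too short. On the breaking bond: the forecast of 1.98 Å for C1-C3 came out 0.29 Å too short.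

How far has each bond changed there? A word on the scales: charges are IAO charges and bond orders are Wiberg bond orders in the IAO basis, at B3LYP-D3(BJ)/def2-SVP on the data set's geometries. The calculation finds an N7-C1 bond order of 0.24 at the transition state and a C1-C3 bond order of 0.23. In shares of the whole change, N7-C1 has made 22% of its change in bond order, and C1-C3 has made 76% of its change in bond order. On the two changing bonds: the blind forecast that C1-C3 would be further along than N7-C1 at the transition state holds: C1-C3 is further along than N7-C1 at the transition state. The two flanking bonds of the ring show a C8-C3 bond order of 1.24 at the transition state and an N7-C8 bond order of 1.19. How is the charge spread over the migrating carbon and its two neighbours? The calculation gives a charge of 0.45 e on C1, a charge of -0.26 e on C3 and a charge of -0.33 e on N7. On the position of the saddle point between the two sides: the two forming and breaking bonds have made 49% of their change in bond order on average, and the transition state is central.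

Only now the energies. The saddle point and the energies, at B3LYP-D3/TZVP, come from the RGD1 data set, which assigned the saddle point to this reaction with a trained classifier and reports no path followed from it at a DFT level; ours, on the data set's geometries, are the bond orders and charges, at B3LYP-D3(BJ)/def2-SVP. The convention is this: unless something else is named, an energy here is an electronic energy at B3LYP-D3/TZVP in the gas phase, and a barrier is counted from the reactant as the data set optimised it on its own. For the forward direction the calculation gives a 74.9 kcal/mol barrier in electronic energy at B3LYP-D3/TZVP in the gas phase (above the reactant as the data set optimised it on its own). On the barrier: the blind forecast of 36.0 kcal/mol for the barrier in electronic energy at B3LYP-D3/TZVP in the gas phase (above the reactant as the data set optimised it on its own) came out 38.9 kcal/mol too low. Comparing the two sides, the calculation gives an 8.0 kcal/mol reaction energy in electronic energy at B3LYP-D3/TZVP in the gas phase (between the molecules of the two sides, each as the data set optimised it on its own). For the way back it gives a 67.0 kcal/mol reverse barrier in electronic energy at B3LYP-D3/TZVP in the gas phase (above the product as the data set optimised it on its own).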